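The reaction as drawn is `c1(c(c(on1)NS(=O)(=O)c1c(scc1)C(=O)N(c1c(C#N)cc(OC)c([c:1]1)OC)C[CH:4]=[CH2:6])Cl)C>>COc1c([c:1]2[C@@H:4](CN(c2c(C#N)c1)C(c1c(S(Nc2onc(C)c2Cl)(=O)=O)ccs1)=O)[CH2:6])OC`. C1 is a ring carbon flanked by the carbon that bears the amide nitrogen and by a carbon that bears a methoxy group. C4 is the internal carbon of the allyl group on that nitrogen, and C6 is its terminal methylene. The same nitrogen carries the thiophene carbonyl group, and the cyano group stands on the ring carbon next to the nitrogen-bearing carbon. One new bond, C4-C1, closes the ring, and C6-C4 drops to a single bond.

In kind, the step is a five-membered ring closure by an aryl radical onto an allyl group.

From these structures the forecaster reasoned that the addition would be strongly exothermic, since a strong carbon-carbon sigma bond would replace a pi bond. The forecaster expected an early transition state for that reason. The forecaster argued that the short tether would need only rotation about the nitrogen-methylene bond to bring C4 toward C1. It expected the cost to come from forming the ring, from some loss of amide and aryl conjugation, and from twisting the alkene pi orbital toward the in-plane radical orbital. The forecaster thought the tether would constrain that early transition state, so the forming C4-C1 bond should be long.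

How far apart do the reacting atoms stand at the saddle point? The calculation places C4-C1 at 2.28 Å at the saddle point, alongside C6-C4 at 1.35 Å in the transition structure. The forecast of 2.29 Å for C4-C1 came out 0.01 Å too long. The alkene bond appears as C6-C4 at 1.33 Å in the path's first minimum and C6-C4 at 1.48 Å at the product end of the path, and the new ring bond as C4-C1 at 1.52 Å at the end of the path.

How high does the barrier lie? Numbers mean gas-phase electronic energy, measured from the starting minimum. OrbMol v2 (a neural network potential) supplied structures and energies. The step comes with a barrier of 5.7 kcal/mol. The blind guess of 5.5 kcal/mol for the barrier came out 0.2 kcal/mol too low. The closure carries a -28.6 kcal/mol reaction energy, between the path's two minima. One starting conformer underlies the barrier. The potential was built to copy ωB97M-V with def2-TZVPD.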